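Student: When this aminotriene closes to a ring, where along the way does the new bond appear, and how high is the climb?

Let us begin at the reactant end of the path, with every bond still as drawn. The reactant is `C1CCN(/[CH:9]=[CH:2]/[CH:1]=[CH:7]\[CH:5]=[CH2:6])C1`. A pyrrolidine nitrogen is attached to C9, and from C9 a chain of six carbons runs through C2, C1, C7 and C5 to the terminal methylene C6. Three double bonds are drawn in that chain: C2-C9, C7-C1 and C6-C5. Between them lie the single bonds C1-C2 and C5-C7. The product is `C1CCN([C@@H:9]2[CH2:6][CH:5]=[CH:7][CH:1]=[CH:2]2)C1`, a six-membered carbon ring that keeps the pyrrolidine on C9.

Comparing the two drawings tells us what has to happen. The two chain ends are joined, so C6-C9 forms. Each of C6-C5, C7-C1 and C2-C9 drops to a single bond. C5-C7 rises to a double bond, and C1-C2 rises to a double bond as well. One bond is made, none is broken outright, and five change their order.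

That leaves your questions open. How close are C6 and C9 at a given place on the path, and what does the energy stand at there? Where does the transition state lie? How high is the barrier?

Two conventions come before any value. For the energies, barriers are counted from the minimum at the reactant end of the path; unless something else is named they are given in electronic energy, in the gas phase, at B3LYP-D3(BJ)/def2-SVP. For the bonding, by bond order is meant the Wiberg bond order in the IAO basis, by charge the IAO charge.

Now walk along the path and keep your eye on the gap between the two chain ends, C6 and C9. In the calculation, at 24% of the stretch of the path in which the bonds change the electronic energy at B3LYP-D3(BJ)/def2-SVP in the gas phase is 15.9 kcal/mol above the minimum at the reactant end of the path, with C6-C9 at 2.55 Å (bond order 0.15).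

The next thing to look for is the top of the profile. According to the computed path, the transition state lies at 46% of the stretch of the path in which the bonds change. For the new bond itself, C6-C9 reaches half of its change at 54% of that stretch. Is there any resting place on the way? The computed profile settles that: the path runs in one stage.

How high is that top? The path's own profile yields a 19.3 kcal/mol barrier in electronic energy above the minimum at the reactant end of the path at B3LYP-D3(BJ)/def2-SVP in the gas phase. A single-point energy on the same geometries leads to a 20.5 kcal/mol barrier in electronic energy above the minimum at the reactant end of the path at ωB97M-V/def2-TZVP//B3LYP-D3(BJ)/def2-SVP in the gas phase.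

Finally, go over the top and on to the product end, and look once again at the contact between C6 and C9 and at the energy that goes with it. There, at 99% of the stretch of the path in which the bonds change the electronic energy at B3LYP-D3(BJ)/def2-SVP in the gas phase is 1.6 kcal/mol below the minimum at the reactant end of the path, with C6-C9 at 1.65 Å (bond order 0.92).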